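`[Rh+2:1]<-1<-2<-3<-4([O:4]C(=[O:2])C)(<-[c]5([c-]1(C)[c]4([c]2([c]53C)C)C)C)<-[n:3]1c(-c2[cH:7]cc(cc2)N(C)C)cc2c(cccn2)c1[NH:6]C`

How high is the barrier for carrying hydrogen H7 from the aryl carbon C7 over to the acetate oxygen O2? The step reads: `[Rh+2:1]<-1<-2<-3<-4([O:4]C(=[O:2])C)(<-[c]5([c-]1(C)[c]4([c]2([c]53C)C)C)C)<-[n:3]1c(-c2[cH:7]cc(cc2)N(C)C)cc2c(cccn2)c1[NH:6]C>>[Rh+2:1]<-1<-2<-3<-4<-5(<-[O:4]=C([OH:2])C)(<-[c]6(C)[c-]4([c]3([c]1(C)[c]62C)C)C)[c:7]1cc(ccc1-c1cc2ncccc2c([n:3]51)[NH:6]C)N(C)C`

The origin of the energies and geometries is OrbMol v2, which is a neural network potential. In the starting complex Rh1 bears pentamethylcyclopentadienyl and acetate. The acetate sits on the metal through O4 alone, and O2 stands free as its carbonyl oxygen. The third ligand is a pair of fused six-membered rings, each with one ring nitrogen, and N3 of that pair also sits on Rh1. Beside N3, one ring carbon bears a methylamino group with its hydrogen H6, and the other bears an aryl ring with a dimethylamino group. C7 belongs to that aryl ring, next to the carbon that joins the two ring systems. The system carries a single positive charge in all, and no counterion was included. By the drawing, Rh1-C7 and H7-O2 form, and C7-H7 breaks. What happens here is a carbon-hydrogen cleavage at rhodium in which a bound carboxylate takes the hydrogen. In the end drawing the acetate has become acetic acid, held on Rh1 through O4, and Rh1, C7 and N3 share a new five-membered ring. The drawing leaves it out, but at the start C7 is in contact with Rh1.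

How does the carbon approach the metal? Rh1-C7 is 2.55 Å in the starting form, 2.19 Å at the top of the barrier and 2.03 Å in the final form. The angle N3-Rh1-C7 is 78° at the top of the barrier and 79° in the final form. How far has the hydrogen travelled at the saddle point? C7-H7 is 1.09 Å in the starting form and 1.36 Å at the top of the barrier. H7-O2 goes from 1.30 Å at the top of the barrier to 0.99 Å in the final form. The angle C7-H7-O2 is 165° at the top of the barrier. Does O4 stay on the metal while the hydrogen crosses? Rh1-O4 measures 2.12 Å at the top of the barrier, against 2.08 Å in the starting form and 2.19 Å in the final form. The angle O4-Rh1-C7 is 102° at the top of the barrier. Does N3 stay in place? Rh1-N3 is 2.13 Å in the starting form, 2.11 Å at the top of the barrier and 2.10 Å in the final form. Does the amino hydrogen H6 keep its contact with O4? The contact H6···O4 stands at 2.0 Å at the top of the barrier, against 1.9 Å in the starting form and 2.4 Å in the final form.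

OrbMol v2 aims to copy ωB97M-V/def2-TZVPD; a small network taught at this level on like steps corrected its electronic energies. Opening the carboxylate chelate comes before this step and is not in the barrier. Barriers count from the starting form, in gas-phase electronic energy. The step requires a climb of 14.0 kcal/mol to the saddle point. A single initial conformer stands behind the barrier. The end minus the start comes to 0.4 kcal/mol, and the two count as level. Electronic energies hold no zero-point energy, and a hydrogen moves in this step.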